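A: One group differs between these two azides. The acetoxy member carries an acetoxy group on the pyridine ring, and the acetyl(methyl)amino member carries an acetyl(methyl)amino group on that ring carbon.

B: Draw the step for me.

A: The acetoxy member runs as `CC(=O)Oc1cc(C)[c:9]([N:7]=[N+:6]=[N-:3])[n:1]c1>>CC(=O)Oc1cc(C)[c:9]2[n:1](c1)[n:3][n:6][n:7]2`, and the acetyl(methyl)amino member starts from `CC(=O)N(C)c1cc(C)[c:9]([N:7]=[N+:6]=[N-:3])[n:1]c1`. C9 carries the azide through N7 and is bonded to the ring nitrogen N1, so a ring closes when N1 meets N3. N1-N3 forms. N6-N3 is drawn double in the azide and stands inside the ring in the product. The product has a five-membered ring of four nitrogens and one carbon, fused onto the pyridine ring.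

B: And the varied group, where does it sit?

A: On a ring carbon, with one further ring carbon between it and N1. It stands on no atom that gains a bond, and next to none.

B: Then three things are open. Does the exchange of groups touch the barrier? What does each transition state show at N1-N3? Does the reaction energy respond?

A: One convention for the energies: unless the sentence names something else, read every energy as electronic energy at ωB97M-V/def2-TZVP on geometries from B3LYP-D3(BJ)/def2-SVP in the gas phase and every barrier as measured from the reactant at its lowest located minimum. In the calculation, from the acetoxy member to the acetyl(methyl)amino member the barrier in electronic energy above the reactant at its lowest located minimum at ωB97M-V/def2-TZVP//B3LYP-D3(BJ)/def2-SVP in the gas phase goes up by 1.8 kcal/mol, from 19.7 kcal/mol to 21.5 kcal/mol.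

B: Now the transition states. By bond order is meant the Wiberg bond order in the IAO basis, at B3LYP-D3(BJ)/def2-SVP. How far has N1-N3 come in each member?

A: Set side by side, the share of its change in bond order that N1-N3 has made at the transition state of the acetoxy member, 37%, and that at the transition state of the acetyl(methyl)amino member, 37%, are about the same. As for the place on the path, the transition state is early in both members.

B: Where does the step end in each member?

A: The computed end points give this comparison: the reaction energy in electronic energy between the reactant and the product, each at its lowest located minimum at ωB97M-V/def2-TZVP//B3LYP-D3(BJ)/def2-SVP in the gas phase for the acetoxy member, -4.9 kcal/mol, and that for the acetyl(methyl)amino member, -4.5 kcal/mol, are about the same.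

B: And how do the barriers read with the energies taken straight from the geometry optimisations?

A: The barrier in electronic energy above the reactant at its lowest located minimum at B3LYP-D3(BJ)/def2-SVP in the gas phase for the acetoxy member, 20.6 kcal/mol, is lower than that for the acetyl(methyl)amino member, 21.7 kcal/mol.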